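`C[C:6](=[CH2:4])[C:1](O)(O)[NH:3]C`

Student: What changes in this step, and how far is its barrier corrected?

Tutor: At the saddle point the reacting atoms form a ring of four atoms, C1, N3, C4 and C6, and the reaction as drawn is `C[C:6](=[CH2:4])[C:1](O)(O)[NH:3]C>>C[C:6]([CH2:4][NH:3]C)=[C:1](O)O`. This step is classed by the bonds that change in it: a carbon-nitrogen bond forms, a carbon-nitrogen bond breaks, a carbon-carbon single bond becomes a double bond and a carbon-carbon double bond becomes a single bond; the other members are steps that start from one molecule, taken from two public data sets and computed anew, that share this pattern. Membership goes by the changing bonds and by which of them share an atom, not by what else the molecule bears; the largest member has 9 non-hydrogen atoms.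

The reactant is an open-chain molecule. C1 is a saturated carbon that carries two hydroxyl groups, the nitrogen N3 and C6. N3 bears a methyl group and one hydrogen in addition to its bond to C1. C6 carries a methyl group and is joined by a double bond to C4, a methylene end. N3 and C4 have no bond between them in the reactant, and C1 and C6 stand between them in the chain. In this step the C4-N3 bond forms and the N3-C1 bond breaks. C4-C6 drops to a single bond, and C1-C6 rises to a double bond. In the product, C4 is a methylene group joined to N3 and C6, and the new double bond links C6, with its methyl group, to C1, which now bears the two hydroxyl groups alone.

In this class one molecule passes through the saddle point; its barriers here are measured from the minimum at the reactant end of the path, at B3LYP-D3(BJ)/def2-SVP, gas phase, on that level's own geometries and harmonic frequencies. The zero-point energy is the vibrational energy left at absolute zero; the saddle point's share less the starting point's is added to the electronic barrier. A correction of -2.3 kcal/mol leads from this step's barrier of 70.2 kcal/mol in electronic energy to 67.9 kcal/mol with zero-point energy. 165 of this class's steps give a median correction of -1.8 kcal/mol; their middle four fifths span -2.9 kcal/mol to -1.1 kcal/mol; the step told here lies inside that range. To estimate a further step of this class, take 1.8 kcal/mol off its electronic barrier and expect to be within 1.1 kcal/mol, as for at least four in five counted steps. Here: 70.2 kcal/mol less 1.8 kcal/mol leaves 68.4 kcal/mol, against 67.9 kcal/mol computed: 0.5 kcal/mol apart, inside the margin.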